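`CC(=O)[N:1]=[S@@:4](C1CCC1)[CH2:5][C:6](C)=[CH2:2]`

An acetyl group sits on N1, a cyclobutyl ring on S4 and a methyl group on C6 in the reaction `CC(=O)[N:1]=[S@@:4](C1CCC1)[CH2:5][C:6](C)=[CH2:2]>>CC(=O)[N:1]([CH2:2][C:6](C)=[CH2:5])[S:4]C1CCC1`. The step drawn here, read from left to right, is a [2,3] rearrangement of an allyl sulfilimine to an N-allyl sulfenamide. In the reactant, S4 is drawn with a defined configuration and carries N1 through a double bond, along with the methylene carbon C5. From C5 the allyl chain runs to C6, which is joined by a double bond to the terminal methylene carbon C2. C2-N1 forms, joining that terminal carbon to the nitrogen. C5-S4 breaks, detaching the allyl chain from the sulfur. Within the chain, C6-C5 rises to a double bond and C2-C6 drops to a single bond. In the product, N1 bears three groups: the acetyl group, S4 and the new allylic methylene C2. The sulfur-nitrogen bond is drawn single, and C5 is now the terminal methylene carbon. Both barriers are electronic energies in the gas phase, counted from the reactant at its lowest located minimum, on geometries from B3LYP-D3(BJ)/def2-SVP. The barrier of this step: 13.9 kcal/mol at B3LYP-D3(BJ)/def2-SVP; 25.3 kcal/mol at ωB97M-V/def2-TZVP; the move, +11.4 kcal/mol. The median move among 70 steps of its class computed alike is +10.6 kcal/mol; the middle eight tenths reach from +9.0 kcal/mol to +12.0 kcal/mol: this step lies inside that span. For a next step computed alike expect the barrier at ωB97M-V/def2-TZVP within 1.6 kcal/mol of its barrier at B3LYP-D3(BJ)/def2-SVP plus the class's median: in eight of ten cases or more a counted step stayed within the allowance. If nothing is added, this step's barrier at B3LYP-D3(BJ)/def2-SVP is 11.4 kcal/mol off the one at ωB97M-V/def2-TZVP; counting the median in, the sum is 24.5 kcal/mol, the distance 0.8 kcal/mol: within the allowance. This step is one of the 70 steps counted.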